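`C[C:1](=[CH:5]/N)/[C:3](N)=[CH:4]\C`

Four carbons carry every change in this step: C1, C3, C4 and C5, and at the saddle point they make up a ring of four atoms. The starting material is the open chain `C/C=C(N)\C(C)=C/N`, written with labels as `C[C:1](=[CH:5]/N)/[C:3](N)=[CH:4]\C`. C1 bears a methyl group and is doubly bonded to C5, which carries an amino group. C3 bears the other amino group and is doubly bonded to C4, which carries a methyl group. A single bond joins C1 and C3.

The product is `C[C:1]1=[C:3](N)[CH:4](C)[CH:5]1N`, a ring of four carbons. To reach it, C5-C4 forms as the one new bond. C3-C4 drops to a single bond, and so does C1-C5. C3-C1 rises to a double bond. Nothing breaks outright, and no atom leaves the molecule.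

That much can be read from the drawings. How high is the climb to the saddle point? How does that height read when other levels are put on the same set of structures? Does the dispersion term do anything to it? What is left in energy between the open chain and the closed ring?

A word on conventions comes before any energy: the level is B3LYP-D3(BJ)/def2-SVP in the gas phase and the energies are given in electronic energy, unless something else is named; a barrier is counted from the minimum at the reactant end of the path.

As to the height of the climb, keeping the structures of the saddle point and of the minima on both sides as B3LYP-D3(BJ)/def2-SVP gave them, the barrier in electronic energy above the minimum at the reactant end of the path in the gas phase is 48.8 kcal/mol at B3LYP-D3(BJ)/def2-SVP, 48.5 kcal/mol at B3LYP/def2-SVP, 54.1 kcal/mol at M06-2X/def2-TZVP and 52.2 kcal/mol at ωB97M-V/def2-TZVP.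

Next the energy between the two ends. With the geometry's own level the calculation finds a reaction energy in electronic energy between the minima at the two ends of the path at B3LYP-D3(BJ)/def2-SVP in the gas phase that comes to 9.4 kcal/mol. With the dispersion term left out there is a reaction energy in electronic energy between the minima at the two ends of the path at B3LYP/def2-SVP//B3LYP-D3(BJ)/def2-SVP in the gas phase that comes to 8.0 kcal/mol. The third level in the series gives a reaction energy in electronic energy between the minima at the two ends of the path at M06-2X/def2-TZVP//B3LYP-D3(BJ)/def2-SVP in the gas phase that comes to 8.6 kcal/mol. The fourth comes with a reaction energy in electronic energy between the minima at the two ends of the path at ωB97M-V/def2-TZVP//B3LYP-D3(BJ)/def2-SVP in the gas phase that comes to 6.4 kcal/mol.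

Now back to the barrier and its shifts against the level that produced the structures, in the same order. On the dispersion term, at B3LYP-D3(BJ)/def2-SVP, in electronic energy, the D3(BJ) dispersion term moves the barrier, counted from the minimum at the reactant end of the path, by 0.3 kcal/mol, which counts as about the same. For the next level, in electronic energy in the gas phase, the change from B3LYP-D3(BJ)/def2-SVP to M06-2X/def2-TZVP//B3LYP-D3(BJ)/def2-SVP raises the barrier, counted from the minimum at the reactant end of the path, by 5.3 kcal/mol. For the remaining one, in electronic energy in the gas phase, the change from B3LYP-D3(BJ)/def2-SVP to ωB97M-V/def2-TZVP//B3LYP-D3(BJ)/def2-SVP raises the barrier, counted from the minimum at the reactant end of the path, by 3.4 kcal/mol.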